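Start with the groups that sit on and next to the reacting atoms in this reaction: `CS[C:1](=[S:2])[O:6][C@@H:8](C(C)=O)[CH2:9]c1ccccc1>>CS[C:1]([SH:2])=[O:6].CC(=O)/[CH:8]=[CH:9]/c1ccccc1`. The step drawn here, read from left to right, is a Chugaev elimination.

What do you see on the left? One molecule, `CS[C:1](=[S:2])[O:6][C@H:8]([CH2:9]c1ccccc1)C(C)=O`. Its carbon C1 has three partners: a methylsulfanyl group, S2 through a double bond, and O6 through a single bond. S2 carries no hydrogen here. O6 links C1 to C8, a stereocentre as drawn. What else is on C8? One hydrogen, an acetyl group and C9. And on C9? A phenyl ring and two hydrogens, one of them named H9.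

What do you see on the right? Two separate molecules. In `CS[C:1](=[O:6])[SH:2]`, C1 still bears the methylsulfanyl group, but it now has a double bond to O6 and a single bond to S2, and S2 carries the former H9. The other molecule, `CC(=O)/[CH:8]=[CH:9]/c1ccccc1`, is a ketone: the acetyl group stands on C8, the phenyl ring stands on C9, and the double bond between these two carbons is drawn trans.

Which bonds differ between the two sides? H9 passes from C9 to S2: the bond H9-C9 breaks and H9-S2 forms. C8-O6 breaks, and that cut separates the two product molecules. O6-C1 rises to a double bond, C1-S2 drops to a single bond, and C9-C8 rises to a double bond.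

The two levels differ in how the energy is computed, not in the structures: the geometries are those of B3LYP-D3(BJ)/def2-SVP; all energies are electronic energies in the gas phase; each reaction energy is taken between the separate, relaxed molecules of the two sides. This step's reaction energy reads 9.0 kcal/mol at B3LYP-D3(BJ)/def2-SVP and 3.3 kcal/mol at B3LYP-D3(BJ)/def2-TZVP: the reaction energy shifts by -5.7 kcal/mol. For this class (148 counted steps), the shift has its median at -5.9 kcal/mol; -7.3 kcal/mol to -5.0 kcal/mol holds eight of ten; this step, one of those counted, lies inside that span. For a further step in this class, take 5.9 kcal/mol off its reaction energy at B3LYP-D3(BJ)/def2-SVP to estimate the one at B3LYP-D3(BJ)/def2-TZVP, with a margin of 1.4 kcal/mol, as far as that span reaches from the median; it is the shift's spread that the margin measures: how near either level comes to the true value is another matter. Applied to this step, the rule turns 9.0 kcal/mol into 3.1 kcal/mol (less 5.9 kcal/mol); the value computed at B3LYP-D3(BJ)/def2-TZVP is 3.3 kcal/mol, 0.2 kcal/mol away, inside the margin.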